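Begin at the reactant end of the path, before any bond has started to change. You have two separate molecules in front of you, and the whole step is drawn as `CCOC(=O)[N-:4]/[N+:1](C)=[N:2]/C.FC(F)(F)[C:8]#[CH:7]>>CCOC(=O)[N:4]1[N:1](C)[N:2](C)[CH:7]=[C:8]1C(F)(F)F`. The step drawn here, read from left to right, is a 1,3-dipolar cycloaddition of an azimine to an alkyne.

Take the left-hand molecule, `CCOC(=O)[N-:4]/[N+:1](C)=[N:2]/C`. What do you see along its backbone? Three nitrogens in a row: N4, N1 and N2. N1 stands in the middle, with a formal positive charge and a methyl group. N4 stands at one end, with the formal negative charge, and it bears the ethyl ester group through that group's carbonyl carbon. N2 stands at the other end and has a methyl group of its own. N4-N1 is drawn as a single bond and N2-N1 as a double bond.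

Now the other molecule, `[CH:7]#[C:8]C(F)(F)F`. Its reacting atoms are C7 and C8, joined by a triple bond. C7 carries one hydrogen. C8 carries the trifluoromethyl group.

Which atom ends up on which? Read that off the product, `CCOC(=O)[N:4]1[C:8](C(F)(F)F)=[CH:7][N:2](C)[N:1]1C`. N2 is bonded to C7, the carbon with the hydrogen, and N4 is bonded to C8, the carbon with the trifluoromethyl group. So two bonds form: N2-C7 and N4-C8. Does anything break? As drawn, no: every link of the two reactants is still there in the product. N2-N1 drops to a single bond. C7-C8, a triple bond on the left, is a double bond on the right. N4-N1 is drawn single on both sides, so the drawing alone shows you no change in it. The formal charges of the left-hand molecule are gone from the product.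

What stands around the new ring of the product? N4, N1, N2, C7 and C8 are linked in one cycle. The ester group on N4 and the trifluoromethyl group on C8 are on neighbouring ring atoms. The three nitrogens stay in a row, and N1 and N2 each keep their methyl group.

Between the two ends lies the saddle point, where the reacting atoms form a ring of five atoms. How high is it, and how far have N2-C7 and N4-C8 come when the path crosses it?

Counted from the complex of the two partners, the energies are electronic, at B3LYP-D3(BJ)/def2-SVP in the gas phase; how far a bond has come is measured by the share made of its change in Wiberg bond order from end to end of the path. This step's barrier is 11.5 kcal/mol and its reaction energy -58.5 kcal/mol. The saddle point in numbers: N2-C7 2.09 Å (bond order 0.35) and N4-C8 2.28 Å (bond order 0.24). On the mean the two forming bonds have come 28% of their way at the saddle point; the 158 steps of its class computed alike show a median of 30%, eight of ten between 28% and 32%: this step lies at the lower edge of that span, within a point of its end. These steps split at their median reaction energy, -51.5 kcal/mol: the more downhill half has its saddle points at a median of 29%, the other half at 30%: within a point of each other: in this class the two halves do not part; this step is of the more downhill half. Three classes, computed alike and ordered by their median reaction energies, each with that median and, behind it, the median of how far the bonds have come at its saddle points: this step's class, 158 steps: -51.5 kcal/mol, 30%; a 1,3-dipolar cycloaddition of an azide to an alkene, 434 steps: -21.0 kcal/mol, 35%; a Chugaev elimination, 42 steps: +2.6 kcal/mol, 45%. In this step's class the bonds have come within 2 points of the class's median in eight of ten or more of the steps: so much to allow for on a next step of the class.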